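`[H]/[N:6]=[CH:3]/[O:7][CH2:4][CH:2]=[O:1]`

Notes to self, imidate to epoxide rearrangement. The ring in which the bonds change runs O1, C2, N6, C3, O7, C4 and back to O1: at the saddle point the reacting atoms form a ring of six atoms. The whole step, with labels, is `[H]/[N:6]=[CH:3]/[O:7][CH2:4][CH:2]=[O:1]>>[O:1]1[C@@H:2]([NH:6][CH:3]=[O:7])[CH2:4]1`.

Reading the reactant `[H]/[N:6]=[CH:3]/[O:7][CH2:4][CH:2]=[O:1]`: N6 carries a hydrogen and is doubly bonded to C3. C3 is singly bonded to O7, O7 to the methylene carbon C4, and C4 to the aldehyde carbon C2, which is doubly bonded to O1. In the product `[O:1]1[C@@H:2]([NH:6][CH:3]=[O:7])[CH2:4]1` the chain has been rewired. N6-C2 forms, which puts the nitrogen on the old aldehyde carbon. C4-O1 forms, and this closes a three-membered ring of O1, C2 and C4 in the product. O7-C4 breaks, which frees O7 from the methylene carbon. The remaining bonds only change order. C2-O1 drops to a single bond. C3-O7 rises to a double bond, giving the formyl group. N6-C3 drops to a single bond. Count for myself: two bonds form, one breaks, three change order, all in the same step.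

The saddle point and the minima on both sides were optimised at B3LYP-D3(BJ)/def2-SVP, and every other level below is a single point on those structures.

Questions to keep open while reading on. How high is the barrier for this step at the geometry's own level? What does each other level give for the same saddle point? What does the dispersion term do to the barrier? Where does the product end of the path lie relative to the reactant end?

Convention for everything that comes next: barriers are counted from the minimum at the reactant end of the path; unless something else is named they are given in electronic energy, in the gas phase, at B3LYP-D3(BJ)/def2-SVP.

For the barrier, keeping the structures of the saddle point and of the minima on both sides as B3LYP-D3(BJ)/def2-SVP gave them, the barrier in electronic energy above the minimum at the reactant end of the path in the gas phase is 43.3 kcal/mol at B3LYP-D3(BJ)/def2-SVP, 43.8 kcal/mol at B3LYP/def2-SVP and 48.8 kcal/mol at M06-2X/def2-TZVP. On the dispersion term alone, at B3LYP-D3(BJ)/def2-SVP, in electronic energy, the D3(BJ) dispersion term moves the barrier, counted from the minimum at the reactant end of the path, by 0.5 kcal/mol, which counts as about the same. Turning to the other level, in electronic energy in the gas phase, the change from B3LYP-D3(BJ)/def2-SVP to M06-2X/def2-TZVP//B3LYP-D3(BJ)/def2-SVP raises the barrier, counted from the minimum at the reactant end of the path, by 5.5 kcal/mol.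

Now the two ends of the path. The geometry's own level yields a reaction energy in electronic energy between the minima at the two ends of the path at B3LYP-D3(BJ)/def2-SVP in the gas phase that comes to 3.9 kcal/mol. With the dispersion term left off, the single points give a reaction energy in electronic energy between the minima at the two ends of the path at B3LYP/def2-SVP//B3LYP-D3(BJ)/def2-SVP in the gas phase that comes to 3.5 kcal/mol. The remaining single points come out with a reaction energy in electronic energy between the minima at the two ends of the path at M06-2X/def2-TZVP//B3LYP-D3(BJ)/def2-SVP in the gas phase that comes to 2.9 kcal/mol.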